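What could the forecaster see? It had the structures, the bonds that change, the level, the medium and the question. It had no number of the calculation. I start from the same place and make no guess of my own.

The reaction as drawn is `CC/[CH:7]=[N+:6](/C)[CH2-:8].c1cc([C:2]#[CH:3])ccn1>>CC[C@H:7]1[N:6](C)[CH2:8][C:2](c2ccncc2)=[CH:3]1`. As drawn, from left to right, this step is a 1,3-dipolar cycloaddition of an azomethine ylide to an alkyne. Partner A is `[CH2-:8]/[N+:6](C)=[CH:7]\CC`, which bears N6, C7 and C8, and partner B is `[CH:3]#[C:2]c1ccncc1`, which bears C2 and C3.

I read the drawing. In partner A, N6 stands between C7 and C8 and also carries a methyl group. As drawn, N6 bears the plus charge and C8 the minus charge. C7 carries an ethyl group. C8 carries only hydrogens. In partner B, C2 carries the pyridine ring and C3 is the terminal carbon. Each end of partner A must reach one carbon of the triple bond. C7-C3 forms. C8-C2 forms. C7-N6 drops to a single bond. C3-C2 drops to a double bond. The product has a ring of five atoms: N6, C7, C3, C2 and C8.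

Now the forecaster's reasoning, which I only retell. The forecaster judged partner A a high-lying and very nucleophilic dipole. It reasoned that the pyridyl group on C2 would make C3 the more electrophilic end of partner B. The forecaster expected the barrier to come mainly from distorting the two partners, with early orbital overlap paying part of it back. It guessed one figure for that barrier. The forecaster expected C7-C3 to be the more advanced bond because C3 should be the open, electrophilic carbon. The forecaster expected C8-C2 to lag because the pyridyl group on C2 should shield that carbon and spread the developing charge. It guessed a length for each of the two. The forecaster expected an early transition state because the dipole should be very reactive and the ring closure strongly exothermic. Both forming bonds should then still be long.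

Now I turn to the calculation. The path has a single stage. I take the energies next. The level is ωB97M-V/def2-TZVP//B3LYP-D3(BJ)/def2-SVP in the gas phase, the energies are given in electronic energy and a barrier is counted from the complex of the two partners, unless something else is named. The calculation assigns the step a reaction energy of -83.0 kcal/mol at ωB97M-V/def2-TZVP//B3LYP-D3(BJ)/def2-SVP in the gas phase, in electronic energy, between the minima at the two ends of the path. How high is the saddle point? Level after level on the same structures (the saddle point and the minima on both sides, from B3LYP-D3(BJ)/def2-SVP), the barrier in electronic energy above the complex of the two partners in the gas phase reads 1.4 kcal/mol at B3LYP-D3(BJ)/def2-SVP, 1.8 kcal/mol at B3LYP/6-31G(d), 2.4 kcal/mol at B3LYP-D3(BJ)/def2-TZVP, 2.7 kcal/mol at ωB97X-D/def2-SVP and 3.0 kcal/mol at ωB97M-V/def2-TZVP. The blind forecast of 11.0 kcal/mol for the barrier in electronic energy above the complex of the two partners at ωB97M-V/def2-TZVP//B3LYP-D3(BJ)/def2-SVP in the gas phase lies 8.0 kcal/mol over the calculated value.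

Next, the two partners at the saddle point. The electronic distortion energy of partner A at B3LYP-D3(BJ)/def2-SVP in the gas phase, 4.9 kcal/mol, and that of partner B, 4.0 kcal/mol, are about the same. Against that stands an electronic interaction energy of -13.4 kcal/mol between the two distorted partners at the transition state at B3LYP-D3(BJ)/def2-SVP in the gas phase.

I move on to the geometry. The optimised structure has C7-C3 measuring 2.44 Å at the transition state. The forecast of 2.28 Å for C7-C3 is 0.16 Å shorter than the calculated value. Then the other new bond. Here the structure has C8-C2 measuring 2.71 Å. The forecast of 2.45 Å for C8-C2 is 0.26 Å shorter than the calculated value. For scale, compare C7-C3 measuring 1.50 Å at the product end of the path and C8-C2 measuring 1.51 Å.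

How far have the bonds come? The charges are IAO charges and the bond orders are of Wiberg's kind, in the IAO basis, at B3LYP-D3(BJ)/def2-SVP. The saddle point has C7-C3 with a bond order of 0.21 at the transition state and C8-C2 with a bond order of 0.13. The bonds already in place show C7-N6 with a bond order of 1.31, C3-C2 with a bond order of 2.61 and C8-N6 with a bond order of 1.38. C7-C3 has made 17% of its change in bond order, and C8-C2 has made 10% of its change in bond order. On average the two forming bonds stand at 13% of their change in bond order. I also note a synchronicity of 0.73 at the transition state. The blind forecast that the transition state would be early holds: the saddle point is early.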